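Notes to self on a four-centre fragmentation. What the forecaster could see: the reactant `C=[C:7]([C:5](=O)[C:8](=C)C)[C:9](C)=O`, the two products `C=[C:8](C)[C:9](C)=O` and `C=[C:7]=[C:5]=O`, and which bonds change. What it could not see: any length, bond order or energy from the calculation.

Reading the drawn structures myself. In the reactant the labelled carbons make a chain, C8 bonded to C5, C5 to C7, C7 to C9. C5 is a carbonyl carbon, C9 is the carbonyl carbon of the acetyl group, and C8 carries a methyl group and a terminal methylene. In the products C5 and C7 sit together in the cumulated fragment, and C8 and C9 are bonded to each other. So C5-C8 breaks, C9-C7 breaks, and C9-C8 forms. The reacting atoms form a ring of four atoms at the transition state.

Now the forecast. The forecaster reasoned that a four-centre fragmentation of strong bonds between trigonal carbons would have poor orbital overlap in the ring. It reasoned that nothing would compensate until the new pi bond of the cumulene develops, and it therefore expected a very high barrier. On the lengths, the forecaster pictured the acetyl carbon shifting from one neighbour towards the other, since an acyl carbon was thought to migrate well. The forecaster argued that the oxygen lone pairs would give the ketene carbon acylium-like character, so that its bond to the isopropenyl carbon should be strongly stretched. The other breaking bond was expected to be somewhat less stretched, because the forecaster pictured the acetyl carbon bridging its old and new partners. The forecaster concluded that the transition state should be late, since it expected both breaking bonds to be well elongated.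

The RGD1 data set gives the saddle point and the energies: electronic energies at B3LYP-D3/TZVP in the gas phase, each side as the set optimised it, each molecule on its own. Ours, on the set's geometries, are the bond orders (Wiberg, IAO basis) and the IAO charges, at B3LYP-D3(BJ)/def2-SVP. The set assigned the saddle point to this reaction with a trained classifier, and it reports no path followed from it at a DFT level.

Geometry at the saddle point, bond by bond. The bond between the ketene carbon and the isopropenyl carbon comes out with C5-C8 at 2.25 Å at the transition state. On that length: the forecast of 2.15 Å for C5-C8 is 0.10 Å shorter than the calculated value and counts as a hit. The acetyl carbon's old bond appears with C9-C7 at 1.59 Å. The forecast of 1.95 Å for C9-C7 is 0.36 Å longer than the calculated value. The forming bond shows C9-C8 at 1.89 Å.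

The bond orders go with these lengths. The optimised saddle point has a bond order of 0.21 for C5-C8 and a bond order of 0.80 for C9-C7. For the new bond there is a bond order of 0.54 for C9-C8, and the bond inside the departing fragment has a bond order of 1.23 for C5-C7.

How far has each bond come, as a share of its change between reactant and product? For the two that break: C5-C8 has made 79% of its change in bond order, and C9-C7 has made 20% of its change in bond order. For the one that forms: C9-C8 has made 53% of its change in bond order. Worth writing down for later: on average the three forming and breaking bonds stand at 51% of their change in bond order. As to the look of the saddle point: the blind forecast that the transition state would be late does not hold: the transition state is central.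

Energies, kept for the end. Between reactant and the two products the data set has a reaction energy that comes to 39.7 kcal/mol. For the way back there is a 40.7 kcal/mol reverse barrier above the separate products. In the forward direction the calculation gives a barrier of 80.3 kcal/mol above the reactant. Set against this number, the blind forecast of 105.0 kcal/mol for the barrier lies 24.7 kcal/mol over the calculated value.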